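`[CH2:6]=[N+:1]=[N-:9].CO[C:4](C)=[CH2:5]>>CO[C@:4]1(C)[N:9]=[N:1][CH2:6][CH2:5]1`

`[CH2:6]=[N+:1]=[N-:9].C[C:4]([N+](=O)[O-])=[CH2:5]>>C[C@@:4]1([N+](=O)[O-])[N:9]=[N:1][CH2:6][CH2:5]1`

The pair shown is made of two reactions of a single class: from left to right as drawn, a 1,3-dipolar cycloaddition of a diazo compound to an alkene each time.

Both the methoxy member and the nitro member take the same diazomethane, with carbon C6 bound to N1 and N1 to the end nitrogen N9, and each pairs it with an alkene whose methylene carbon C5 is double-bonded to C4, which also carries a methyl group. Each right-hand side is one molecule, a five-membered ring running N9, N1, C6, C5, C4. That ring has two bonds missing on the left: C6-C5 and N9-C4 are new. C6-N1 drops to a single bond, and C5-C4 drops to a single bond. The one group changed is on C4: a methoxy group, bound through oxygen, in the methoxy member, and a nitro group, bound through nitrogen, in the nitro member. It sits on C4 on the left-hand side and on C4 on the right-hand side, directly on an atom whose bonds change.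

Lower means more negative or less positive, and a lower member is named only where the two differ by more than 1.0 kcal/mol; both reaction energies are defined alike: the difference between the separate, relaxed molecules of the two sides, with the left-hand side subtracted; structures are not part of the comparison: reactants and products are those of B3LYP-D3(BJ)/def2-SVP, and so are the harmonic frequencies; the four reaction energies are computed at B3LYP-D3(BJ)/def2-SVP for the gas phase; in the zero-point-corrected energy each molecule's electronic energy is raised by the zero-point energy of its harmonic vibrations.

The methoxy member's reaction energy in electronic energy amounts to -30.1 kcal/mol, the nitro member's to -33.6 kcal/mol, so that the nitro member lies 3.5 kcal/mol lower.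

In the zero-point-corrected energy, -24.8 kcal/mol is computed as the reaction energy of the methoxy member, -28.2 kcal/mol as that of the nitro member; the difference comes to 3.4 kcal/mol, and the lower value belongs to the nitro member.

The difference, the nitro member's reaction energy less the methoxy member's, is what a formal exchange would cost or give: the nitro member's reaction forwards together with the methoxy member's backwards.

The shifts from electronic energy to the zero-point-corrected energy are +5.3 kcal/mol (the methoxy member) and +5.4 kcal/mol (the nitro member); with its sign, the difference is -3.5 kcal/mol before and -3.4 kcal/mol after the change, 0.1 kcal/mol apart.

The count for this class covers 132 pairs built from 150 reactions: by size, reaction energies shift by 5.4 kcal/mol in the median and differences change by 0.2 kcal/mol; eight in ten differences change by no more than 0.4 kcal/mol; a lower member is named in electronic energy in 92 pairs; in the zero-point-corrected energy that member stays lower in 87, gives way in none, and the call is too close in 5; this pair was itself counted.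

Looking ahead to the next pair of this class, the difference in electronic energy is kept as the estimate in the zero-point-corrected energy, with 0.4 kcal/mol either way covering eight cases out of ten; the ranking is kept in 87 of 92 ranked pairs; single reaction energies are shifted at least twice as much, 5.4 kcal/mol against 0.2 kcal/mol in the median; the 0.4 kcal/mol reflects how the differences scatter, not how accurate the harmonic treatment is.

For this pair the rule is off by 0.1 kcal/mol, a miss within the 0.4 kcal/mol that covers eight pairs in ten; the ranking is the same both times: the nitro member lies lower in electronic energy and in the zero-point-corrected energy.

How often such an estimate holds was counted on some computed cases of the class; for further cases it may hold less often.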